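In `O=[C:2]1[CH2:9][C@H:4](c2ncco2)[O:3]1>>O=[C:2]=[O:3].c1coc([CH:4]=[CH2:9])n1`, C4 carries an oxazole ring, joined through the ring carbon that stands between nitrogen and oxygen, and C2 carries an exocyclic carbonyl oxygen.

As drawn, from left to right, this step is a loss of carbon dioxide from a beta-lactone ([2+2] cycloreversion to an alkene).

Which atoms make up the ring of `O=[C:2]1[CH2:9][C@H:4](c2ncco2)[O:3]1`? There are four: C2 is bonded to C9, C9 to C4, C4 to O3, and O3 back to C2. C9 is a methylene group. C4 bears one hydrogen and is the stereocentre of the molecule.

Which bonds are lost? C9-C2 breaks and C4-O3 breaks. These two bonds lie opposite each other in the ring and share no atom.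

What do the other two ring bonds become? O3-C2 rises to a double bond. With its two oxygens, C2 is then the carbon of `O=C=O`. C9-C4 rises to a double bond, which gives `C=Cc1ncco1`.

What becomes of the stereocentre? It is gone: in the alkene, C4 bears the oxazole ring, one hydrogen and the double bond to C9, and C9 is a methylene end.

Nothing was optimised in a solvent model: the gas-phase geometries are kept, and the energy in such a model is computed on them as they are; barriers are told in electronic energy, at B3LYP-D3(BJ)/def2-SVP; as its zero a barrier has the reactant at its lowest located minimum. In the gas phase this step's barrier is 32.4 kcal/mol; in a conductor-like polarizable continuum model of acetonitrile it is 27.8 kcal/mol, and the shift is -4.6 kcal/mol. Among the steps counted for the class, 172 in all, eight of ten shifts lie from -6.8 kcal/mol to -0.6 kcal/mol, around a median of -4.1 kcal/mol; this step is one of the counted; it lies within that span. Should a further step of the class come up, its barrier in the gas phase less 4.1 kcal/mol stands for the one in the conductor-like model of acetonitrile; the margin on that is 3.5 kcal/mol (so far does the span reach from its median); the margin takes up the spread of the shift: how near a continuum model comes to a real solvent is another matter; with 3.5 kcal/mol of margin on 4.1 kcal/mol, eight cases of ten share the sign of the shift, while its size runs from -6.8 kcal/mol to -0.6 kcal/mol. Taking this step as the case, 32.4 kcal/mol less 4.1 kcal/mol is 28.3 kcal/mol, and the calculation in the conductor-like model of acetonitrile has 27.8 kcal/mol, so that 0.5 kcal/mol lies between the two, inside the margin; the barrier in the gas phase, left as it is, lies 4.6 kcal/mol from the value computed in the conductor-like model of acetonitrile. B3LYP-D3(BJ)/def2-SVP puts this step's gas-phase barrier too low: on the same geometries ωB97M-V/def2-TZVP gives 41.4 kcal/mol.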